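`C[S@:5](=[O:1])[C:7](C)(CC1CC1)[CH3:8]`

The bonds to be made and broken are H8-O1, which forms, and H8-C8 and C7-S5, which break, in the reaction `C[S@:5](=[O:1])[C:7](C)(CC1CC1)[CH3:8]>>C[S:5][OH:1].C[C:7](CC1CC1)=[CH2:8]`. The step drawn here, read from left to right, is a sulfoxide syn elimination. The reactant `C[S@:5](=[O:1])[C:7](C)([CH3:8])CC1CC1` is a methyl sulfoxide: the stereogenic sulfur S5 bears a methyl group, the oxygen O1 and the tertiary carbon C7. Besides S5, C7 carries two methyl groups, one of which is C8, and a cyclopropylmethyl group, whose methylene links C7 to a three-membered ring. H8 is one of the three hydrogens on C8. This hydrogen leaves C8 for O1, and S5 parts from C7, which splits the one molecule into two. The products are methanesulfenic acid `C[S:5][OH:1]`, in which O1 now bears the former H8 and is singly bonded to S5, and the alkene `[CH2:8]=[C:7](C)CC1CC1`, in which C7-C8 rises to a double bond. In that alkene C8 is a terminal methylene, and C7 bears the remaining methyl and cyclopropylmethyl groups. Both barriers are electronic energies in the gas phase, counted from the reactant at its lowest located minimum, on geometries from B3LYP-D3(BJ)/def2-SVP. +5.1 kcal/mol: by so much this step's barrier moves from B3LYP-D3(BJ)/def2-SVP, 23.9 kcal/mol, to B3LYP-D3(BJ)/def2-TZVP, 29.0 kcal/mol. The moves of 121 steps computed alike in its class have the median +6.1 kcal/mol; the middle eight tenths reach from +5.0 kcal/mol to +7.2 kcal/mol: this step lies inside that span. The B3LYP-D3(BJ)/def2-TZVP barrier of a next step computed alike is estimated from its B3LYP-D3(BJ)/def2-SVP barrier by adding the class's median, and 1.1 kcal/mol is the allowance: eight of ten or more of the counted steps lay inside. Before anything is added, this step's two barriers stand 5.1 kcal/mol apart; the sum with the median is 30.0 kcal/mol, 1.0 kcal/mol the distance left: within the allowance. This step does not belong to the 121 steps counted.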